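What can be read off the drawing of `c1(O)c(c(=O)c2ccc(O[C@@H]3OC(C)(C)[C@@H]([C@H:1]([C@H]3O)OC(=O)NCC=C)OC)c(c2o1)C)C(OCC)=O.[N:7]1([O:2])C(=O)c2c(cccc2)C1=O>>CCOC(c1c(=O)c2c(oc1O)c(C)c(cc2)O[C@H]1[C@H](O)[C:1]([C@H](C(C)(C)O1)OC)OC(=O)NCC=C)=O.O=C1c2ccccc2C(=O)[N:7]1[OH:2]`? C1 is a ring carbon of the substrate. It carries H1 and the oxygen of a carbamate group, whose nitrogen bears an allyl group. Its neighbours in the ring are a carbon with a hydroxyl group and a carbon with a methoxy group. That ring has six members, one of them an oxygen, and a carbon with two methyl groups stands beside this oxygen. In the phthalimide oxyl, O2 is bonded to N7, and N7 stands between two carbonyl groups. The imide ring has five members and is fused to a benzene ring.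

Which bonds have to change? C1-H1 breaks and H1-O2 forms. In kind, the step is a hydrogen atom transfer to the phthalimide N-oxyl radical.

A careful reader now wants several things settled. Where does H1 stand between C1 and O2 at the saddle? What becomes of N7-O2, drawn as a single bond on both sides? How high is the barrier, and where does the step finish?

How long is C1-H1 in the substrate? The optimised structure has a C1-H1 distance of 1.09 Å at the path's reactant end. And with H1 between the two heavy atoms? The computed geometry has 1.20 Å for H1-O2 and 1.37 Å for C1-H1 at the saddle. The product has H1-O2 measuring 0.99 Å in the path's last minimum.

And N7-O2, the bond beside the oxygen that receives H1? The computation gives N7-O2 of length 1.25 Å at the reactant end, N7-O2 measuring 1.32 Å at the transition state and N7-O2 measuring 1.36 Å in the path's last minimum.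

Now the energies, which need a stated basis. For these, the scale is gas-phase free energy (1 atm, 298 K, Grimme's treatment of low modes), from the complex of both partners. Both energies and geometries come from OrbMol v2 (a neural network potential). The potential was fitted to ωB97M-V with def2-TZVPD. A small network taught on similar steps at the potential's target DFT level corrected each electronic energy. For this step the computation returns a 22.1 kcal/mol barrier. And where does the step finish? The products come out with an energy change of 9.7 kcal/mol from start to end of the path, the products lying together as one complex. The start is one located arrangement of the partners, in one conformer, which need not be the lowest. Not drawn is a hydrogen bond at the end, from the former H1 to a carbonyl oxygen (three bonds from C1). Not drawn is a hydrogen bond at all three points, from a hydroxyl hydrogen that stays on its atom to a carbonyl oxygen (two bonds from N7). Thermal terms come from the uncorrected potential.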